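Drawing: `C1[CH:9]=[CH:8][CH:6]=[CH:5]1.CCOC(=O)[C:7]#[C:2]CC>>CCOC(=O)[C:7]1=[C:2](CC)[C@@H:9]2C[C@H:5]1[CH:6]=[CH:8]2`. The alkyne carbons are C7 and C2: C7 carries the ester group directly, C2 carries the ethyl group. On the diene side the end carbons are C9 and C5, each with one hydrogen and each bonded to the ring methylene, and the inner pair is C8 and C6. Two bonds form, C9-C2 and C5-C7, so the ethyl-bearing carbon ends up on C9 and the ester-bearing carbon on C5. In the drawn product a six-membered carbon ring runs C9, C8, C6, C5, C7, C2, with the methylene bridging C5 and C9. As drawn, C8-C6 rises to a double bond, C9-C8 and C6-C5 drop to single bonds, and C2-C7 goes from triple to double.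

The step drawn here, read from left to right, is a Diels-Alder reaction with an alkyne as the dienophile. Turning an acyl group about its bond to the alkyne carbon can give more than one saddle point, and only one of them is given here, so its barrier is not shown to be the lowest; in a check of twelve reactions of ester and ketone alkynes (b3lyp-d3bj with def2-svp, three starts each, one group turned) two or three were found, the next about as high as the lowest on ten.

Note for later: the saddle point and the minima on both sides were optimised at B3LYP-D3(BJ)/def2-SVP in the gas phase, and each other level here is a single point on those optimised structures. How high is the barrier at the geometry's own level? What do the other levels read on the same structures? Which way does each shift point, and by how much?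

Convention for these notes: unless something else is named, barriers are counted from the separated molecules and given in electronic energy, in the gas phase, at B3LYP-D3(BJ)/def2-SVP. For the saddle point the calculation gives a barrier of 12.0 kcal/mol at B3LYP-D3(BJ)/def2-SVP in the gas phase, in electronic energy, above the separated molecules. Keeping the structures and moving to a new single point brings a barrier of 15.2 kcal/mol at B3LYP-D3(BJ)/def2-TZVP//B3LYP-D3(BJ)/def2-SVP in the gas phase, in electronic energy, above the separated molecules. The next single point brings a barrier of 14.4 kcal/mol at M06-2X/6-31G(d)//B3LYP-D3(BJ)/def2-SVP in the gas phase, in electronic energy, above the separated molecules. The remaining one brings a barrier of 17.5 kcal/mol at M06-2X/def2-TZVP//B3LYP-D3(BJ)/def2-SVP in the gas phase, in electronic energy, above the separated molecules.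

Now the two ends of the path, the reactant pair against the bridged product. The geometry's own level has a -41.3 kcal/mol reaction energy at B3LYP-D3(BJ)/def2-SVP in the gas phase, in electronic energy, between the separate, relaxed molecules of the two sides. Next in the same sequence comes a -33.0 kcal/mol reaction energy at B3LYP-D3(BJ)/def2-TZVP//B3LYP-D3(BJ)/def2-SVP in the gas phase, in electronic energy, between the separate, relaxed molecules of the two sides. Then there is a -43.9 kcal/mol reaction energy at M06-2X/6-31G(d)//B3LYP-D3(BJ)/def2-SVP in the gas phase, in electronic energy, between the separate, relaxed molecules of the two sides. The sequence closes with a -36.3 kcal/mol reaction energy at M06-2X/def2-TZVP//B3LYP-D3(BJ)/def2-SVP in the gas phase, in electronic energy, between the separate, relaxed molecules of the two sides.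

Back to the saddle point, for the shifts, taking the levels in the same order as the barriers. In electronic energy in the gas phase, the change from B3LYP-D3(BJ)/def2-SVP to B3LYP-D3(BJ)/def2-TZVP//B3LYP-D3(BJ)/def2-SVP raises the barrier, counted from the separated molecules, by 3.2 kcal/mol. Next, in electronic energy in the gas phase, the change from B3LYP-D3(BJ)/def2-SVP to M06-2X/6-31G(d)//B3LYP-D3(BJ)/def2-SVP raises the barrier, counted from the separated molecules, by 2.4 kcal/mol. And for the remaining level, in electronic energy in the gas phase, the change from B3LYP-D3(BJ)/def2-SVP to M06-2X/def2-TZVP//B3LYP-D3(BJ)/def2-SVP raises the barrier, counted from the separated molecules, by 5.5 kcal/mol.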